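`C[C@H:5]1[CH2:4][C:1](C2CCC2)=[N:9]1`

Two substituents sit on the reacting atoms of this step, a methyl group on C5 and a cyclobutyl group on C1, in the reaction drawn as `C[C@H:5]1[CH2:4][C:1](C2CCC2)=[N:9]1>>C/[CH:5]=[N:9]/[C:1](C1CCC1)=[CH2:4]`. As drawn, from left to right, this step is a four-electron ring opening of a 1-azetine. The reactant `C[C@H:5]1[CH2:4][C:1](C2CCC2)=[N:9]1` is a four-membered ring of three carbons and one nitrogen. Going round it, C1 carries the cyclobutyl group and is joined by a double bond to N9. N9 has C1 and C5 as its two neighbours and bears no hydrogen. C5 bears the methyl group and one hydrogen, and it is a stereocentre as drawn. C4 is a methylene carbon, joined by single bonds to C1 and C5. All four ring atoms are reacting atoms, and all four ring bonds take part in the change. One of them breaks: C4-C5, the single bond between the methylene carbon and the carbon that bears the methyl group. The other three stay between the same pairs of atoms. C4-C1 rises to a double bond. N9-C5 rises to a double bond. C1-N9 drops to a single bond. The bonds of the cyclobutyl ring and of the methyl group are outside this list. The product `[CH2:4]=[C:1](/[N:9]=[CH:5]/C)C1CCC1` is an open chain with two double bonds, one on each side of N9. C4 is now a terminal methylene group on C1, and C5 is now a doubly bonded carbon with its methyl group and one hydrogen, drawn with the methyl group and C1 on opposite sides of N9-C5. Barriers from the reactant at its lowest located minimum, in electronic energy, in the gas phase, on geometries optimised at B3LYP-D3(BJ)/def2-SVP. At B3LYP-D3(BJ)/def2-SVP this step's barrier is 32.6 kcal/mol, at B3LYP-D3(BJ)/def2-TZVP 31.2 kcal/mol: a move by -1.4 kcal/mol. The 328 steps of its class computed alike show -1.3 kcal/mol in the median for that change, eight of ten between -1.7 kcal/mol and -0.7 kcal/mol: this step lies inside that span. In eight of ten or more of these steps the class's median, added to the barrier at B3LYP-D3(BJ)/def2-SVP, gave the barrier at B3LYP-D3(BJ)/def2-TZVP to within 0.6 kcal/mol: on a next step of the class computed alike allow for that much. For this step too the sum came within the allowance: 31.3 kcal/mol, 0.1 kcal/mol from its barrier at B3LYP-D3(BJ)/def2-TZVP.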